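`CO[C:6]1=[C:2](Cl)[CH2:9][S:3](=O)(=O)[CH2:7]1`

A methoxy group sits on C6 and a chlorine atom sits on C2 in `CO[C:6]1=[C:2](Cl)[CH2:9][S:3](=O)(=O)[CH2:7]1`, and a double bond joins these two carbons. Each of them has a methylene carbon as a neighbour: C7 stands on C6, and C9 stands on C2. Both methylene carbons are also bonded to S3, which carries two oxygens, each by a double bond. The molecule is a five-membered ring of four carbons and one sulfur.

What does the arrow connect? The whole reaction, with its labels, is `CO[C:6]1=[C:2](Cl)[CH2:9][S:3](=O)(=O)[CH2:7]1>>CO[C:6]([C:2](Cl)=[CH2:9])=[CH2:7].O=[S:3]=O`.

As drawn, from left to right, this step is a cheletropic loss of sulfur dioxide from a 3-sulfolene to a diene.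

Which bonds to sulfur are lost? There are two: C9-S3 breaks and C7-S3 breaks. These are the two ring bonds that S3 has, and its bonds to the two oxygens stay in place. S3 departs with both oxygens as `O=S=O`.

What becomes of the four ring carbons? C9-C2 rises to a double bond, and C6-C7 rises to a double bond. C2-C6 drops to a single bond. The double bond of the ring has therefore given way to two double bonds, one on each side of C2-C6.

What does each carbon bear in the new molecule? In `[CH2:9]=[C:2](Cl)[C:6](=[CH2:7])OC`, the ring is gone, and an open chain of four carbons remains, with C7 and C9 as methylene ends. The methoxy group stays on C6 and the chlorine stays on C2. No bond forms between C7 and C9.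

The geometries come from B3LYP-D3(BJ)/def2-SVP; the barriers, electronic energies in the gas phase, count from the reactant at its lowest located minimum.

From B3LYP-D3(BJ)/def2-SVP to B3LYP-D3(BJ)/def2-TZVP this step's barrier goes from 19.2 kcal/mol to 23.8 kcal/mol: by +4.6 kcal/mol. Its class, 477 steps computed alike, has a median of +5.2 kcal/mol for that change, with eight of ten from +3.7 kcal/mol to +6.3 kcal/mol: this step lies inside that span. The barrier at B3LYP-D3(BJ)/def2-SVP with the class's median added came within 1.5 kcal/mol of the barrier at B3LYP-D3(BJ)/def2-TZVP in eight of ten or more of these steps: allow for as much on a next step of the class. For this step too the sum came within the allowance: 24.4 kcal/mol, 0.6 kcal/mol from its barrier at B3LYP-D3(BJ)/def2-TZVP. This step's barrier is better taken from ωB97M-V/def2-TZVP, which on the same geometries gives 32.1 kcal/mol.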